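What happens in this step, and how firmly can I put a number on its barrier?

Let us begin with the groups around the ring of `CN(C)C(=O)[C@@:1]1(C(F)(F)F)[CH2:9][C:2](=O)[O:8]1`. The ring has four atoms: C1, C9, C2 and O8. C1 carries a trifluoromethyl group and a dimethylamide group, the latter attached through its carbonyl carbon, and its two ring neighbours are C9 and O8. With these four different groups around it, C1 is a stereocentre as drawn. C9 is a methylene carbon, with two hydrogens and the ring neighbours C1 and C2. C2 is a carbonyl carbon: it holds one oxygen by a double bond outside the ring, and its ring neighbours are C9 and O8. O8 is the ring oxygen and bears no substituent.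

The whole step is `CN(C)C(=O)[C@@:1]1(C(F)(F)F)[CH2:9][C:2](=O)[O:8]1>>CN(C)C(=O)[C:1](C(F)(F)F)=[CH2:9].O=[C:2]=[O:8]`. As drawn, from left to right, this step is a loss of carbon dioxide from a beta-lactone ([2+2] cycloreversion to an alkene).

Two ring bonds break, C9-C2 and C1-O8, and these two share no atom. The ring therefore comes apart into two molecules. The other two ring bonds stay in place and change their order: C9-C1 rises to a double bond, and O8-C2 rises to a double bond. No bond within the trifluoromethyl group or the dimethylamide group changes. What is new in `CN(C)C(=O)[C:1](C(F)(F)F)=[CH2:9]` is the double bond between C1 and C9, which leaves a methylene end at C9 and makes C1 an alkene carbon bearing both of its groups. What is new in `O=[C:2]=[O:8]` is the second carbon-oxygen double bond at C2, the one to O8.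

Barriers from the reactant at its lowest located minimum, in electronic energy, in the gas phase, on geometries optimised at B3LYP-D3(BJ)/def2-SVP. The barrier of this step: 43.1 kcal/mol at B3LYP-D3(BJ)/def2-SVP; 40.3 kcal/mol at B3LYP-D3(BJ)/def2-TZVP; the move, -2.8 kcal/mol. That move has a median of -3.1 kcal/mol in its class (167 steps computed alike) and runs from -3.9 kcal/mol to -2.3 kcal/mol in eight of ten: this step lies inside that span. In eight of ten or more of these steps the class's median, added to the barrier at B3LYP-D3(BJ)/def2-SVP, gave the barrier at B3LYP-D3(BJ)/def2-TZVP to within 0.8 kcal/mol: on a next step of the class computed alike allow for that much. For this step the sum is 40.0 kcal/mol and the barrier at B3LYP-D3(BJ)/def2-TZVP 40.3 kcal/mol: 0.3 kcal/mol apart, within the allowance; with nothing added the two barriers lie 2.8 kcal/mol apart; this step is one of the 167 steps counted. With the geometries unchanged, a better level, ωB97M-V/def2-TZVP, gives this step a barrier of 51.0 kcal/mol.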